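In `CSc1ccc([N:5]=[N+:8]=[N-:1])cc1.N#C[C:7](C#N)=[CH2:9]>>CSc1ccc([N:5]2[N:8]=[N:1][CH2:9][C:7]2(C#N)C#N)cc1`, two cyano groups sit on C7, two hydrogens sit on C9, and N5 carries a benzene ring with a methylthio group at the ring position opposite. The molecule with the sulfur is an aryl azide: a chain of three nitrogens, N5, N8 and N1, tied to the benzene ring through N5. As drawn, N8 carries a positive formal charge and N1 a negative one, and N1 is the bare end of the chain, with no group on it. The other molecule is an alkene: the double bond C7-C9 has both cyano groups on one carbon and a methylene end on the other, each cyano group joined to C7 through its carbon.

The azide adds across that double bond through the two ends of its nitrogen chain. The new bond N5-C7 forms between the nitrogen that bears the benzene ring and the carbon that bears the cyano groups, and the new bond N1-C9 forms between the bare end of the chain and the methylene end. C7-C9 drops to a single bond, N5-N8 drops to a single bond, and the formal charges on N8 and N1 are gone. The product carries a new ring of five atoms, three nitrogens and two carbons. C7 is now a saturated carbon, with its pair of cyano groups right beside N5.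

For this reaction's class there is a card (the numbers of one class's reactions, counted together), made from 31 reactions that we computed ourselves; as drawn, each is a 1,3-dipolar cycloaddition of an azide to an alkene; these reactions all pair an azide with 1,1-dicyanoethene or a 1,1-disubstituted alkene; for each the path counted is the one that bonds the substituted carbon of the alkene to the substituted nitrogen of the azide. Measured from the separated molecules, every barrier here is an electronic energy at ωB97M-V/def2-TZVP//B3LYP-D3(BJ)/def2-SVP in the gas phase. From 16.0 kcal/mol to 20.4 kcal/mol run the middle eight tenths of the card's barriers; the median of all is 17.8 kcal/mol. Estimating each member by the median of all the others gives a mean absolute error of 1.3 kcal/mol, and 77% of the members come out within two kcal/mol. Left out in its turn, this reaction is given 17.8 kcal/mol. This reaction's own calculation finds a barrier of 16.8 kcal/mol. The range of eight in ten of the card's barriers has this one inside it. The estimate missed by 1.0 kcal/mol, too high; that is smaller than the card's mean error of 1.3 kcal/mol. At the saddle point, eight of ten of the card's reactions show N5-C7 at 2.17 Å to 2.32 Å; estimate 2.20 Å, calculation 2.37 Å; eight of ten of the card's reactions show N1-C9 at 1.88 Å to 2.10 Å; estimate 2.02 Å, calculation 1.88 Å. Which of the two forming bonds is the longer, the estimate has right: N5-C7.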